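Put yourself in the forecaster's seat. You can see the structures, the bonds that change, the level, the medium and what was asked, and you cannot see a single number of the calculation: no energy, no length, no bond order. So let us begin where it began, with the reaction as drawn: `[CH3:5][OH:7].C[C@@H](c1cc(F)cc(F)c1)[CH:1]=[O:4]>>[CH2:5]=[O:7].C[C@@H](c1cc(F)cc(F)c1)[CH2:1][OH:4]`.

As drawn, from left to right, this step is an uncatalysed transfer of two hydrogens from an alcohol to a carbonyl group.

Partner A is `[CH3:5][OH:7]`, which bears H7, C5, H5 and O7, and partner B is `C[C@H]([CH:1]=[O:4])c1cc(F)cc(F)c1`, which bears C1 and O4.

Read the drawing with me. In the smaller molecule, C5 carries H5 and O7, and O7 carries H7. In the larger one, C1 is doubly bonded to O4, and the neighbouring carbon bears a methyl group and a ring with two fluorine atoms. What has to change? Two bonds form, H5-C1 and H7-O4, and two break, H5-C5 and O7-H7. C5-O7 rises to a double bond, and C1-O4 drops to a single bond.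

What would you do with that? The forecaster reasoned that both hydrogens would move in one cyclic arrangement, H5 as a hydride and H7 as a proton. It reasoned that the hydrogen bridges alone would have to carry the charge reorganization, and it concluded that the transfer would be expensive. It argued that the smallest possible alcohol would give the least stabilized carbonyl compound, so the exchange should be mildly uphill. The forecaster concluded that such a step would have its transition state near the midpoint. It expected H5 to be shared between C5 and C1, with H5-C5 stretched. The forecaster reasoned that proton motion between two oxygens would be easy, and it expected H7 to stand close to O4. The forecaster guessed one value for the barrier and one each for H5-C5 and H7-O4, and it guessed a central transition state.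

Now to the energies: the level is ωB97M-V/def2-TZVP//B3LYP-D3(BJ)/def2-SVP in the gas phase, the energies are given in electronic energy and a barrier is counted from the complex of the two partners, unless something else is named. How high is the climb? The calculation gives a 35.5 kcal/mol barrier in electronic energy above the complex of the two partners at ωB97M-V/def2-TZVP//B3LYP-D3(BJ)/def2-SVP in the gas phase.

The blind forecast of 35.0 kcal/mol for the barrier in electronic energy above the complex of the two partners at ωB97M-V/def2-TZVP//B3LYP-D3(BJ)/def2-SVP in the gas phase proved 0.5 kcal/mol too low, which counts as a hit.

Next comes a reaction energy of 2.1 kcal/mol in electronic energy between the minima at the two ends of the path at ωB97M-V/def2-TZVP//B3LYP-D3(BJ)/def2-SVP in the gas phase. And the shape of the path? The path runs in one stage. You may also ask about the frontier orbitals of the two partners: the gap from the HOMO of partner B to the LUMO of partner A at B3LYP-D3(BJ)/def2-SVP, 8.3 eV, is larger than the gap from the HOMO of partner A to the LUMO of partner B at B3LYP-D3(BJ)/def2-SVP, 6.2 eV.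

Now look at the geometry. Take the carbon that gives up H5, where the optimised structures show an H5-C5 distance of 1.11 Å at the reactant end of the path and an H5-C5 distance of 1.36 Å at the transition state.

The forecast of 1.35 Å for H5-C5 proved 0.01 Å too short, which counts as a hit.

Turn to the oxygen that receives H7, where the computed path has an H7-O4 distance of 0.97 Å at the product end of the path and an H7-O4 distance of 1.19 Å at the transition state.

The forecast of 1.15 Å for H7-O4 proved 0.04 Å too short, which counts as a hit.

For the other two bonds, the saddle point has an H5-C1 distance of 1.34 Å and an O7-H7 distance of 1.19 Å.

How far has each bond come? To answer that you need a scale: bond orders are Wiberg bond orders in the IAO basis and charges are IAO charges, at B3LYP-D3(BJ)/def2-SVP. Start with the bonds that H5 and H7 are making: the bond order of H5-C1 at the transition state, 0.47, and that of H7-O4, 0.43, are about the same. Then the bonds that they are leaving: the bond order of H5-C5 at the transition state, 0.46, and that of O7-H7, 0.44, are about the same. The two carbon-oxygen bonds show a bond order of 1.34 for C5-O7 at the transition state and a bond order of 1.31 for C1-O4. Put on the scale of change, on average the four forming and breaking bonds stand at 51% of their change in bond order. Bond by bond, H5-C1, H7-O4, H5-C5 and O7-H7 are about equally far along at the transition state.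

And the look of the transition state as a whole? The blind forecast that the transition state would be central holds: this is a central transition state.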